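The drawing shows at once which groups sit on the reacting atoms: `N#CC[N:7]=[N+:6]=[N-:3].CN(C)[C:8]#[C:2]C>>CN(C)[c:8]1[n:3][n:6][n:7](CC#N)[c:2]1C`. The step drawn here, read from left to right, is a 1,3-dipolar cycloaddition of an azide to an alkyne. On the left stands the azide, a chain of three nitrogens, N7, N6 and N3. N7 carries a methylene group, and that methylene carries the cyano group. N6 is the middle nitrogen, with the formal positive charge, and N3 is the end nitrogen, with the formal negative charge and no substituent. The partner is an alkyne with two different ends: C8 carries a dimethylamino group through its nitrogen, and C2 carries a methyl group. Two bonds form in this step: N7-C2 joins the substituted azide nitrogen to the methyl-bearing alkyne carbon, and N3-C8 joins the end nitrogen to the amino-bearing carbon. The product has a new five-membered triazole ring made of N3, N6, N7, C2 and C8, and C2-C8, a triple bond in the alkyne, is a ring bond there. On geometries from B3LYP-D3(BJ)/def2-SVP throughout: electronic energies in the gas phase, with barriers from the complex of the two partners. The barrier of this step: 31.5 kcal/mol at M06-2X/def2-TZVP; 28.6 kcal/mol at ωB97M-V/def2-TZVP; the move, -2.9 kcal/mol. In its class 93 steps are computed alike, median move -2.4 kcal/mol; eight of ten are found in the span from -2.8 kcal/mol to -1.9 kcal/mol: this step lies under the lower end of that span. The ωB97M-V/def2-TZVP barrier of a next step computed alike is estimated from its M06-2X/def2-TZVP barrier by adding the class's median, and 0.5 kcal/mol is the allowance: eight of ten or more of the steps counted came within the allowance. With nothing added this step's barrier at M06-2X/def2-TZVP lies 2.9 kcal/mol from the one at ωB97M-V/def2-TZVP; the class's median brings it to 29.1 kcal/mol, which is 0.5 kcal/mol off: within the allowance; the allowance is the greater distance from the median to an end of the span, so a step past the end nearer the median may still lie within it. The 93 steps counted include this step.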